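Bonds to break and make, by label, in `F[C:8]1=[C:10](Cl)[C:5](=[O:3])[C:6](=[O:4])[O:1]1>>[O+:4]#[C-:6].F[C:8](=[O:1])[C:10](Cl)=[C:5]=[O:3]`: O1-C6 and C6-C5 break, and every other change is one of order, in bonds already there. As drawn, from left to right, this step is a loss of carbon monoxide from a furan-2,3-dione to an alpha-oxoketene.

The reactant, `F[C:8]1=[C:10](Cl)[C:5](=[O:3])[C:6](=[O:4])[O:1]1`, is a five-membered ring of O1, C8, C10, C5 and C6, with no hydrogen anywhere in the molecule. Going round it: O1 is the ring oxygen, joined by single bonds to C6 and C8. C8 carries the fluorine and is drawn double to C10. C10 carries the chlorine and has a single bond to C5. C5 is a ketone carbon bearing O3. Its neighbour C6 is a second carbonyl carbon, bearing O4, and it closes the ring through O1. The two carbonyl groups are therefore adjacent, and C6 is the ring atom bonded to both O1 and C5.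

O1-C6 breaks and C6-C5 breaks, and these are the two ring bonds of C6. C6 departs with O4 as `[C-:6]#[O+:4]`, drawn with a triple bond, a formal minus on C6 and a formal plus on O4. What stays is the open chain `F[C:8](=[O:1])[C:10](Cl)=[C:5]=[O:3]`. O1-C8 rises to a double bond, which makes C8 an acyl fluoride carbon. C10-C8 drops to a single bond. C5-C10 rises to a double bond, which gives C5 two double bonds, the ketene arrangement with O3 at its end. C5-O3 is drawn double on both sides. The fluorine on C8 and the chlorine on C10 stay where they are.

The geometries come from B3LYP-D3(BJ)/def2-SVP; the barriers, electronic energies in the gas phase, count from the reactant at its lowest located minimum. At B3LYP-D3(BJ)/def2-SVP this step's barrier is 17.0 kcal/mol, at B3LYP-D3(BJ)/def2-TZVP 13.6 kcal/mol: a move by -3.4 kcal/mol. In its class, 219 steps computed alike, the same change comes to -3.4 kcal/mol in the median and to between -4.3 kcal/mol and -2.9 kcal/mol in eight of ten: this step lies inside that span. A next step of this class computed alike: its barrier at B3LYP-D3(BJ)/def2-SVP plus the class's median, give or take 0.9 kcal/mol, is what to expect at B3LYP-D3(BJ)/def2-TZVP: it held in eight of ten or more of these steps. Held against this step: the sum, 13.6 kcal/mol, lies 0.0 kcal/mol from the barrier at B3LYP-D3(BJ)/def2-TZVP, 13.6 kcal/mol: inside the allowance.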